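`CC[C:8][O:7]C.C[SiH:4](C)C`

A synthetic chemist starts with what hangs on the reacting atoms. C8 has two neighbours: an ethyl group and a methoxy group, attached through O7. That makes it a divalent carbon. Its partner has Si4 at the centre, carrying three methyl groups and one hydrogen, H4. As drawn, the reaction is `CC[C:8][O:7]C.C[SiH:4](C)C>>CC[C@@H:8]([O:7]C)[Si:4](C)(C)C`. The step drawn here, read from left to right, is an insertion of a singlet carbene into the Si-H bond of a hydrosilane.

The drawing says what has to change: C8-Si4 forms, C8-H4 forms and Si4-H4 breaks. Two bonds form and one breaks, and both new bonds end on C8. In the product, C8 has four different groups on it: ethyl, methoxy, the silicon group and the former H4.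

How hard should that be? The forecaster reasoned that the methoxy group would make C8 less electrophilic and the carbene more stable. The forecaster judged the silicon-hydrogen bond weak and hydridic, and it thought the three methyl groups would leave the approach open. The forecaster expected a barrier above the weakly bound complex of the two partners.

The energy balance comes next. The forecaster reasoned that a strong carbon-hydrogen bond and a reasonably strong carbon-silicon bond would more than repay a relatively weak silicon-hydrogen bond. The step should run strongly downhill, although the methoxy group should trim the energy released somewhat.

Now for real numbers, and those need a stated basis. What follows is electronic energy at ωB97M-V/def2-TZVP on geometries from B3LYP-D3(BJ)/def2-SVP in the gas phase wherever nothing else is named, with each barrier counted from the complex of the two partners. For this saddle point, the calculation gives a barrier in electronic energy above the complex of the two partners at ωB97M-V/def2-TZVP//B3LYP-D3(BJ)/def2-SVP in the gas phase that comes to 5.1 kcal/mol. On the height of the climb, the blind forecast of 7.0 kcal/mol for the barrier in electronic energy above the complex of the two partners at ωB97M-V/def2-TZVP//B3LYP-D3(BJ)/def2-SVP in the gas phase came out 1.9 kcal/mol too high, which counts as a hit.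

Anyone who takes a barrier from a paper wants to know how much it hangs on the choice of method. So leave the structures alone and change only the recipe for the energy. Keeping the structures of the saddle point and of the minima on both sides as B3LYP-D3(BJ)/def2-SVP gave them, the barrier in electronic energy above the complex of the two partners in the gas phase is 5.3 kcal/mol at B3LYP-D3(BJ)/def2-SVP, 3.7 kcal/mol at M06-2X/6-31G(d), 3.3 kcal/mol at PBE0-D3(BJ)/def2-SVP, 6.5 kcal/mol at ωB97X-D/def2-TZVP and 5.1 kcal/mol at ωB97M-V/def2-TZVP.

Each of the other recipes can now be laid beside the one that supplied the structures. In electronic energy in the gas phase, the change from B3LYP-D3(BJ)/def2-SVP to M06-2X/6-31G(d)//B3LYP-D3(BJ)/def2-SVP lowers the barrier, counted from the complex of the two partners, by 1.6 kcal/mol. Next, in electronic energy in the gas phase, the change from B3LYP-D3(BJ)/def2-SVP to PBE0-D3(BJ)/def2-SVP//B3LYP-D3(BJ)/def2-SVP lowers the barrier, counted from the complex of the two partners, by 2.0 kcal/mol. Then, in electronic energy in the gas phase, the change from B3LYP-D3(BJ)/def2-SVP to ωB97X-D/def2-TZVP//B3LYP-D3(BJ)/def2-SVP raises the barrier, counted from the complex of the two partners, by 1.2 kcal/mol.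

That leaves the other end of the path, where the new silicon compound sits. The path has a reaction energy of -68.5 kcal/mol in electronic energy between the minima at the two ends of the path at B3LYP-D3(BJ)/def2-SVP in the gas phase. It also has a reaction energy of -67.2 kcal/mol in electronic energy between the minima at the two ends of the path at ωB97M-V/def2-TZVP//B3LYP-D3(BJ)/def2-SVP in the gas phase. The blind forecast of -68.0 kcal/mol for the reaction energy in electronic energy between the minima at the two ends of the path at ωB97M-V/def2-TZVP//B3LYP-D3(BJ)/def2-SVP in the gas phase came out 0.8 kcal/mol too low, which counts as a hit.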